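The bonds to be made in `[CH:7]#[N+:6][S-:3].N#CC[N:9]=[CH2:2]>>N#CC[N:9]1[CH:7]=[N:6][S:3][CH2:2]1` are C7-N9 and S3-C2. The step drawn here, read from left to right, is a 1,3-dipolar cycloaddition of a nitrile sulfide to an imine. Partner A is `[CH:7]#[N+:6][S-:3]`, which bears S3, N6 and C7, and partner B is `[CH2:2]=[N:9]CC#N`, which bears C2 and N9. Every atom pair joined in the reactants stays joined in the product, and the change among the existing bonds lies in their multiplicity. C7-N6 is drawn triple on the left and double on the right, and N9-C2 drops to a single bond. Partner A carries a hydrogen on C7, a formal positive charge on N6 and a formal negative charge on S3. Partner B has a methylene end at C2, and its N9 bears the cyanomethyl group. The cyano group stands one carbon away from N9 and takes part in neither new bond. The product is a five-membered ring.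

Several matters remain open. How long are the new bonds at the transition state, and how far has each come? What has become of C7-N6 and N9-C2 by then? Which partner gives electrons, and what does each pay in distortion?

The optimised saddle point has C7-N9 at 2.11 Å and S3-C2 at 2.78 Å at the transition state. The finished ring has a C7-N9 distance of 1.39 Å at the product end of the path and an S3-C2 distance of 1.85 Å. Distance alone leaves the progress of each bond open, and here a second measure enters: bond orders are Wiberg bond orders in the IAO basis and charges are IAO charges, at B3LYP-D3(BJ)/def2-SVP. In the saddle-point structure the calculation finds C7-N9 with a bond order of 0.29 at the transition state and S3-C2 with a bond order of 0.24. C7-N9 has covered 25% of the way to its product bond order, and S3-C2 has covered 22% of the way to its product bond order. Which of the two new bonds has come further? At the transition state, C7-N9 and S3-C2 are about equally far along, and the calculation assigns a synchronicity of 0.93 at the transition state. The existing bonds stand at C7-N6 with a bond order of 2.28 at the transition state and N9-C2 with a bond order of 1.73. Where between reactants and product does this structure lie? The transition state is early, and the path has a single stage.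

On the question of electron flow, the frontier orbitals offer one comparison: the gap from the HOMO of partner A to the LUMO of partner B at B3LYP-D3(BJ)/def2-SVP, 5.1 eV, is smaller than the gap from the HOMO of partner B to the LUMO of partner A at B3LYP-D3(BJ)/def2-SVP, 7.1 eV. The charges of the two partners offer another, with a net charge of 0.01 e on partner A at the transition state and a net charge of -0.01 e on partner B at the transition state.

The remaining questions concern energies, and what follows is free energy (low modes after Grimme, 1 M) at ωB97M-V/def2-TZVP on geometries from B3LYP-D3(BJ)/def2-SVP in the gas phase wherever nothing else is named, with each barrier counted from the separated molecules. What does it cost to bend each partner into shape? The electronic distortion energy of partner A at B3LYP-D3(BJ)/def2-SVP in the gas phase, 12.7 kcal/mol, is larger than that of partner B, 2.8 kcal/mol. Set against that cost, the calculation has an electronic interaction energy of -17.2 kcal/mol between the two distorted partners at the transition state at B3LYP-D3(BJ)/def2-SVP in the gas phase.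

How high is the step, and where does it end? The climb comes out as a barrier of 13.1 kcal/mol in free energy (low modes after Grimme, 1 M) above the separated molecules at ωB97M-V/def2-TZVP//B3LYP-D3(BJ)/def2-SVP in the gas phase. For the finished ring, the calculation has a reaction energy of -36.3 kcal/mol in free energy (low modes after Grimme, 1 M) between the separate, relaxed molecules of the two sides at ωB97M-V/def2-TZVP//B3LYP-D3(BJ)/def2-SVP in the gas phase.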